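I start at the reactant end of the path, with every bond still as drawn. Here is the step: `C[C:3]#[N+:6][N-:7]/[C:1](C)=[C:5](/C1CCC1)[CH3:9]>>C/[CH:3]=[N:6]/[N:7]=[C:1](/C)[C:5](C1CCC1)=[CH2:9]`. As drawn, from left to right, this step is a [1,6] shift of hydrogen from a methyl group, cis to the dipole on the far carbon of the vinyl group, to the nitrile carbon of an N-vinyl nitrile imine, giving an azine. This shift is one of two rival steps of this nitrile imine, and this calculation does not show it to beat the other, ring closure to a 4H-pyrazole.

I read the left side atom by atom. C3 carries a methyl group and has a triple bond to N6. N6 bears the plus charge, and N7 beside it bears the minus charge. N7 is joined to C1. C1 carries a methyl group and has a double bond to C5. C5 carries the four-membered ring and the methyl carbon C9. H9 is one of the three hydrogens on C9. So I have a chain of six atoms to keep in mind: C3, N6, N7, C1, C5, C9.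

Now the right side. The former H9 stands on C3, and C3 has a double bond to N6. C9 is a methylene end with a double bond to C5. C1 has a double bond to N7. The two formal charges are gone. The four-membered ring stays on C5, and the methyl groups stay on C3 and C1.

I count one bond that forms, H9-C3, and one that breaks, H9-C9. C9-C5 rises to a double bond. C1-N7 rises to a double bond. C5-C1 drops to a single bond. C3-N6 drops to a double bond. Those are the drawn changes, and I commit to them.

Now I fix my terms. Unless something else is named, an energy here is an electronic energy at B3LYP-D3(BJ)/def2-SVP in the gas phase and a barrier is counted from the minimum at the reactant end of the path. By bond order is meant the Wiberg bond order in the IAO basis, by charge the IAO charge.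

H9 is the atom I watch now, on its way from C9 to C3. Where does the transition state lie? The transition state lies at 49% of the stretch of the path in which the bonds change. I turn to H9-C3 and H9-C9. At 49% of the stretch of the path in which the bonds change, the electronic energy at B3LYP-D3(BJ)/def2-SVP in the gas phase is 19.0 kcal/mol above the minimum at the reactant end of the path, with H9-C3 at 1.39 Å (bond order 0.42), H9-C9 at 1.33 Å (0.51).

How high is the barrier? The climb comes to a 19.0 kcal/mol barrier above the minimum at the reactant end of the path, in electronic energy at B3LYP-D3(BJ)/def2-SVP in the gas phase. Beside it stands a 22.0 kcal/mol barrier above the minimum at the reactant end of the path, in electronic energy at ωB97M-V/def2-TZVP//B3LYP-D3(BJ)/def2-SVP in the gas phase.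

Does the transition state stand early or late? Early or late is judged here by the bond orders: on average the two forming and breaking bonds have come 46% of their way at the transition state (early under 40%, late over 60%), which makes it central; the place on the way, in per cent of the stretch, is a second measure. I also note the shape of the whole path. The path runs in one stage.

I move on to the far side of the saddle point. Where do H9-C3 and H9-C9 stand near the close of the stretch? At 96% of the stretch of the path in which the bonds change, the electronic energy at B3LYP-D3(BJ)/def2-SVP in the gas phase is 3.5 kcal/mol above the minimum at the reactant end of the path, with H9-C3 at 1.10 Å (bond order 0.87), H9-C9 at 2.01 Å (0.04). The point at 96% of that stretch is not the path's end: its energy stands 28.2 kcal/mol above the minimum at the product end of the path. The calculation gives a reaction energy that comes to -24.7 kcal/mol between the minima at the two ends of the path, in electronic energy at B3LYP-D3(BJ)/def2-SVP in the gas phase.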